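`[CH2:5]=[NH+:1][CH2-:4].COC(OC)[C:3](C)=[CH2:7]`

Look first at what sits on the reacting carbons. The partner that stays the same in all four reactions is `[CH2:5]=[NH+:1][CH2-:4]`: two methylene ends, C4 and C5, joined through N1. The alkene has a bare methylene end, C7, and a carbon, C3, that carries a methyl group and the group that varies. The dimethoxymethyl member, drawn in full, is `[CH2:5]=[NH+:1][CH2-:4].COC(OC)[C:3](C)=[CH2:7]>>COC(OC)[C@@:3]1(C)[CH2:4][NH:1][CH2:5][CH2:7]1`. Two bonds form, C5-C7 and C4-C3, and the product is a ring of five atoms with N1 in it. C5-N1 drops to a single bond, and C7-C3 drops to a single bond. C3 ends up as a ring carbon that still holds its methyl group and the varied group.

Only that group on C3 changes, so the difference sits right on a reacting atom. Three of the four groups are joined to C3 through carbon. In the dimethoxymethyl member that carbon bears two methoxy groups. The alkenes `[CH2:7]=[C:3](C)C1CCC1` and `[CH2:7]=[C:3](C)C1CCCC1` carry a plain ring of four and of five carbons, the cyclobutyl and the cyclopentyl group. The fourth alkene, `[CH2:7]=[C:3](C)Oc1ccccc1`, is joined to C3 through oxygen, and that oxygen bears a phenyl ring.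

From these drawings the forecaster reasoned that the barrier would depend on how readily the alkene accepts electron density from the partner, and on how much the group on C3 stands in the way of the forming bond. It reasoned that the two oxygens of the dimethoxymethyl group would pull electron density out of the double bond, and that this member should have the lowest barrier. The forecaster judged that the two cycloalkyl groups would offer no electronic help. It thought that the cyclobutyl ring should be easier to approach than the cyclopentyl ring. The forecaster expected that the phenoxy oxygen would donate into the double bond and make the alkene a poorer acceptor, and that this member would have the highest barrier of the four.

Turning to the calculation, energies are given in electronic energy at ωB97M-V/def2-TZVP//B3LYP-D3(BJ)/def2-SVP in the gas phase and a barrier is counted from the separated molecules, unless something else is named. The members are compared by their exo transition states, and the endo ones are left out. Endo and exo go by the alkene's methyl group here, and not by the group that is varied. The blind forecast that the barriers would rise in the order the dimethoxymethyl member, the cyclobutyl member, the cyclopentyl member and the phenoxy member holds as far as the calculation tells them apart: in rising order of the barrier in electronic energy above the separated molecules at ωB97M-V/def2-TZVP//B3LYP-D3(BJ)/def2-SVP in the gas phase: the dimethoxymethyl member, 0.4 kcal/mol; the cyclobutyl member, 2.3 kcal/mol, and the cyclopentyl member, 2.3 kcal/mol, about the same; the phenoxy member, 3.7 kcal/mol. Across the four reactions the calculation finds a range of 3.3 kcal/mol between the lowest and the highest value of the barrier in electronic energy above the separated molecules at ωB97M-V/def2-TZVP//B3LYP-D3(BJ)/def2-SVP in the gas phase in the series.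

What about the energy given off on closing the ring? In rising order of the reaction energy in electronic energy between the separate, relaxed molecules of the two sides at ωB97M-V/def2-TZVP//B3LYP-D3(BJ)/def2-SVP in the gas phase: the dimethoxymethyl member, -73.1 kcal/mol; the cyclopentyl member, -71.0 kcal/mol, and the cyclobutyl member, -70.8 kcal/mol, and the phenoxy member, -70.1 kcal/mol, about the same.

Now the geometry at the saddle point, beginning with the new bond at the methylene end. In rising order of the length of C5-C7 at the transition state: the cyclobutyl member, 2.49 Å, and the cyclopentyl member, 2.49 Å, about the same; the phenoxy member, 2.53 Å, and the dimethoxymethyl member, 2.56 Å, about the same. Does the C5-C7 distance at the transition state go along with the barrier? Among the four members, in two of the four pairs that differ in both, the lower barrier in electronic energy above the separated molecules at ωB97M-V/def2-TZVP//B3LYP-D3(BJ)/def2-SVP in the gas phase goes with the shorter C5-C7 distance at the transition state, in the other two with the longer: the two do not go one way together; in one further pair the barrier differs though that distance does not.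

Then there is the new bond at C3, C4-C3. C4-C3 at the transition state of the dimethoxymethyl member, 2.51 Å, is shorter than C5-C7, 2.56 Å, and C4-C3 at the transition state of the phenoxy member, 2.41 Å, is shorter than C5-C7, 2.53 Å. C5-C7 at the transition state of the cyclobutyl member, 2.49 Å, and C4-C3, 2.48 Å, are about the same, and C5-C7 at the transition state of the cyclopentyl member, 2.49 Å, and C4-C3, 2.48 Å, are about the same.

How far have the new bonds come at these saddle points? For that we turn to bond orders, and the bond orders are of Wiberg's kind, in the IAO basis, at B3LYP-D3(BJ)/def2-SVP. The transition state is early in all four members. The two forming bonds have made 22% of their change in bond order on average at the transition state of the dimethoxymethyl member, and the two forming bonds have made 25% of their change in bond order on average at the transition state of the phenoxy member. The two forming bonds have made 25% of their change in bond order on average at the transition state of the cyclobutyl member, and the two forming bonds have made 24% of their change in bond order on average at the transition state of the cyclopentyl member.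

Last comes the balance between the two new bonds in each member. C5-C7 and C4-C3 are about equally far along at the transition state of the dimethoxymethyl member, with a synchronicity of 0.96 at the transition state of the dimethoxymethyl member. C4-C3 and C5-C7 are about equally far along at the transition state of the phenoxy member, with a synchronicity of 0.99 at the transition state of the phenoxy member. For the two cycloalkyl groups, C5-C7 and C4-C3 are about equally far along at the transition state of the cyclobutyl member, with a synchronicity of 0.97 at the transition state of the cyclobutyl member. Likewise, at the transition state of the cyclopentyl member, C5-C7 and C4-C3 are about equally far along, with a synchronicity of 0.98 at the transition state of the cyclopentyl member.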